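`C[C:7](O)=[O:9].N[CH:3](N)O`

Look with me at the bonds that have to be made and broken. In both channels C3-C7 forms, and C3-H3 breaks. The two reactants are `C[C:7](O)=[O:9]` and `N[CH:3](N)O`: an acid whose carbon C7 carries a methyl group, a hydroxyl group and a doubly bonded oxygen, and a carbon C3 that carries two amino groups, a hydroxyl group and the hydrogen H3.

Where does H3 go? That is the fork. In channel 1 the hydrogen is taken by the doubly bonded oxygen, O9. H3-O9 forms, and C7-O9 drops to a single bond. The product is one molecule, `C[C:7](O)([OH:9])[C:3](N)(N)O`, with two hydroxyl groups on C7. In channel 2 the acid is labelled differently, `C[C:7](=O)[OH:2]`, and the hydrogen is taken by the hydroxyl oxygen, O2. H3-O2 forms, and C7-O2 breaks. You get two molecules, `C[C:7](=O)[C:3](N)(N)O` and `O`, and the doubly bonded oxygen stays on C7.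

What do the two saddle points share in shape? In each, the reacting atoms form a ring of four atoms: C3, H3, the oxygen and C7. Three questions are open. How far has each bond come at each saddle point? How high is each barrier? And what sets the two transition states apart?

You need a yardstick for the bonds: the bond orders are of Wiberg's kind, in the IAO basis, at B3LYP-D3(BJ)/def2-SVP on the data set's geometries. Take channel 1. On the carbon-carbon bond, C3-C7 has made 32% of its change in bond order at the transition state of channel 1. On the two bonds to the hydrogen, H3-O9 has made 44% of its change in bond order, and C3-H3 has made 72% of its change in bond order. Which of these can be ranked? At the transition state of channel 1, C3-H3 is further along than C3-C7, and at the transition state of channel 1, H3-O9 is less advanced than C3-H3. As an overall figure, the three forming and breaking bonds have made 49% of their change in bond order on average at the transition state of channel 1.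

Now channel 2, which has four bonds to ask about. For the new bonds, C3-C7 has made 32% of its change in bond order at the transition state of channel 2, and H3-O2 has made 45% of its change in bond order. For the bonds that break, C3-H3 has made 67% of its change in bond order, and C7-O2 has made 61% of its change in bond order. Against the carbon-carbon bond two rankings can be given: at the transition state of channel 2, C3-C7 is less advanced than C3-H3, and at the transition state of channel 2, C3-C7 is less advanced than C7-O2. Overall, the four forming and breaking bonds have made 51% of their change in bond order on average at the transition state of channel 2.

Now the energies, and a word on conventions: the level is B3LYP-D3/TZVP in the gas phase and the energies are given in electronic energy, unless something else is named; a barrier is counted from the separate reactants, each as the data set optimised it on its own. The energies are the RGD1 data set's own, at B3LYP-D3/TZVP; the set assigned each saddle point to its reaction with a trained classifier and reports no path followed from any of them at a DFT level; bond orders and charges are ours, at B3LYP-D3(BJ)/def2-SVP on the data set's geometries. How high are the two barriers? In the calculation, going from channel 1 to channel 2 lowers the barrier in electronic energy at B3LYP-D3/TZVP in the gas phase (above the separate reactants, each as the data set optimised it on its own) by 2.8 kcal/mol, from 68.5 kcal/mol to 65.7 kcal/mol. Is that gap enough for a verdict? Here is what can be said: channel 2 and channel 1 lie too close to name a winner.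

What about the two product sides? You find that the reaction energy in electronic energy at B3LYP-D3/TZVP in the gas phase (between the molecules of the two sides, each as the data set optimised it on its own) on channel 2, 3.4 kcal/mol, is higher than that on channel 1, -7.8 kcal/mol.

Then the saddle points side by side, one question at a time. Where does each lie between its reactants and its products? By the bond orders, the transition state is central in both channels. Does the shared carbon-carbon bond differ between the channels? On that bond, the share of its change in bond order that C3-C7 has made at the transition state of channel 1, 32%, and that at the transition state of channel 2, 32%, are about the same. And how evenly do the bonds of each ring change? On that measure, the synchronicity at the transition state of channel 2, 0.83, is larger than that at the transition state of channel 1, 0.77.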